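The one bond to break in `N#C[C@@H:2]1[C:8](=O)[CH:3]=[C:9]1c1ccoc1>>N#C/[CH:2]=[C:9](\c1ccoc1)[CH:3]=[C:8]=O` is C8-C2, and no pair of atoms that stand apart on the left has to be joined on the right. The step drawn here, read from left to right, is an electrocyclic ring opening of a cyclobutenone to a vinylketene. The molecule on the left is a four-membered carbon ring that holds a ketone and one ring double bond, and it bears a cyano group and a furan ring as substituents. The molecule on the right is an open chain that ends in a ketene. In the ring, C2 carries the cyano group and one hydrogen, and it is a stereocentre as drawn. C8 is the carbonyl carbon, C3 carries one hydrogen, and C9 carries the furan ring, attached through the furan carbon beta to the oxygen. With C8-C2 gone, C8-C3 rises to a double bond, and this gives the ketene unit, in which C8 has a double bond on each side. C9-C2 also rises to a double bond, and C3-C9 drops to a single bond. C2 is then an alkene carbon and a stereocentre no longer. On the new C9-C2 double bond, the product is drawn with the cyano group cis to the furan ring and trans to the ketene arm. A reaction energy here is the product side's energy less the reactant side's, taken between the minima at the two ends of the path; the class is one in which one molecule becomes another; the level is B3LYP-D3(BJ)/def2-SVP in the gas phase, for geometries and harmonic frequencies too. This step's reaction energy: -4.1 kcal/mol in electronic energy, -4.9 kcal/mol with zero-point energy; the correction is -0.8 kcal/mol. Every vibration keeps some energy even at absolute zero, its zero-point energy; as many molecules leave as entered, and what changes is how stiff the vibrations are. Leaving the class aside and counting all 550 computed steps in which one molecule becomes another, none larger than 23 non-hydrogen atoms, the corrections have their median at +0.3 kcal/mol; -1.0 kcal/mol to +2.1 kcal/mol holds four in five; without a class to go by, the estimate is the electronic reaction energy itself, give or take 1.8 kcal/mol. For the 127 steps counted in this class alone the correction has a median of -0.9 kcal/mol and spans -1.3 kcal/mol to -0.5 kcal/mol in four cases of five; the step told here stands inside that range. The finer rule puts the reaction energy with zero-point energy of a further step of the class at its electronic reaction energy less 0.9 kcal/mol, margin 0.4 kcal/mol, as far as that range reaches from the median; the margins told here describe the correction's spread, not the reaction energy's accuracy. On this step the coarser rule adds nothing: -4.1 kcal/mol against -4.9 kcal/mol computed, 0.8 kcal/mol apart, inside the coarser rule's margin of 1.8 kcal/mol. By the class's rule the estimate is -4.1 kcal/mol less 0.9 kcal/mol, or -5.0 kcal/mol: a gap of 0.1 kcal/mol to the computed -4.9 kcal/mol, inside that rule's margin of 0.4 kcal/mol; of the two the class's rule lands nearer.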